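`C[C@@H:3]1[CH:4]=[C:7](c2cccc(F)c2)[CH2:8][S:1]1(=O)=O>>C/[CH:3]=[CH:4]/[C:7](c1cccc(F)c1)=[CH2:8].O=[S:1]=O`

`C[Si](C)(C)O[C:7]1=[CH:4][C@@H:3](C)[S:1](=O)(=O)[CH2:8]1>>C[Si](C)(C)O[C:7](/[CH:4]=[CH:3]/C)=[CH2:8].O=[S:1]=O`

The two reactions shown share their class: either one, taken from left to right as drawn, is a cheletropic loss of sulfur dioxide from a 3-sulfolene to a diene.

In the 3-fluorophenyl member and the trimethylsiloxy member alike, the left-hand side is one molecule: a five-membered ring of one sulfur and four carbons, with two oxygens on the sulfur and a methyl group on a ring carbon. Round the ring, S1 is bonded to C3, which carries that methyl group; C3 is bonded to C4, C4 is double-bonded to C7, C7 is bonded to the methylene carbon C8, and C8 closes the ring onto S1. The right-hand side is two molecules in each case: sulfur dioxide, which holds S1 and its two oxygens, and an open-chain diene with the carbon sequence C3, C4, C7, C8.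

Two bonds break, C3-S1 and C8-S1. C3-C4 rises to a double bond, C7-C8 rises to a double bond, and C4-C7 drops to a single bond.

The one group that is changed stands on C7. In the 3-fluorophenyl member it is a benzene ring with a fluorine meta to the point of attachment, joined to C7 through a ring carbon. In the trimethylsiloxy member it is an oxygen carrying a silicon with three methyl groups, joined to C7 through that oxygen. On the left the group sits on a ring atom, on the right on an inner carbon of the diene. On both sides it stands directly on an atom whose bonds change, and next to C8, which holds one of the two breaking bonds.

Right-hand side less left-hand side, taken between the separate, relaxed molecules of the two sides: that is either member's reaction energy; the same structures, optimised at B3LYP-D3(BJ)/def2-SVP, are used for both kinds of energy, and the harmonic frequencies come from that level; reaction energies are ranked with their signs, the more negative being the lower, and not ranked at 1.0 kcal/mol or less apart; the four reaction energies are computed at B3LYP-D3(BJ)/def2-SVP for the gas phase; zero-point correction means adding, for each molecule, the energy that its harmonic vibrations keep at absolute zero.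

Taken in electronic energy, the reaction energy is 10.1 kcal/mol in the 3-fluorophenyl member's case and 8.6 kcal/mol in the trimethylsiloxy member's; the trimethylsiloxy member's reaction energy is the lower of the two, by 1.5 kcal/mol.

The reaction energies in the zero-point-corrected energy are 6.3 kcal/mol (the 3-fluorophenyl member) and 4.6 kcal/mol (the trimethylsiloxy member), so that the trimethylsiloxy member lies 1.7 kcal/mol lower.

The trimethylsiloxy member's reaction energy less the 3-fluorophenyl member's equals the energy of an exchange on paper, in which the trimethylsiloxy member's reaction runs forwards and the 3-fluorophenyl member's backwards.

Between electronic energy and the zero-point-corrected energy the shifts in reaction energy are -3.8 kcal/mol for the 3-fluorophenyl member, -4.0 kcal/mol for the trimethylsiloxy member; the difference reads -1.5 kcal/mol in electronic energy and -1.7 kcal/mol in the zero-point-corrected energy and so changes by 0.2 kcal/mol.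

The count for this class covers 406 pairs built from 286 reactions: a pair's difference changes by a median of 0.2 kcal/mol, against 3.5 kcal/mol for a reaction energy alone, both as sizes; in eight pairs out of ten the change is 0.3 kcal/mol or less; for the 299 pairs that can be ranked in electronic energy, the ranking in the zero-point-corrected energy is the same in 292, reversed in none and too close to call in 7; this pair was itself counted for the class.

If a further pair from the class is to be judged, the difference in electronic energy is kept as the estimate in the zero-point-corrected energy, with 0.3 kcal/mol either way covering eight cases out of ten; the lower member stays the lower in 292 of 299 pairs that can be ranked; single reaction energies are shifted at least twice as much, 3.5 kcal/mol against 0.2 kcal/mol in the median; the counts compare one setting with the other and give no verdict on the harmonic treatment.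

Held against that rule, this pair's difference changes by 0.2 kcal/mol, within the rule's 0.3 kcal/mol; the ranking is the same both times: the trimethylsiloxy member lies lower in electronic energy and in the zero-point-corrected energy.

How often such an estimate holds was counted on some computed cases of the class; for further cases it may hold less often.

With the geometries unchanged, a better level, ωB97M-V/def2-TZVP, gives electronic reaction energies of +18.0 kcal/mol for the 3-fluorophenyl member and +16.6 kcal/mol for the trimethylsiloxy member.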